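Which bonds change in the step `CC[CH:2]=[C:3]=O.CCO[CH:1]=[CH2:4]>>CCO[C@H:1]1[C:3](=O)[C@H:2](CC)[CH2:4]1`, and what barrier does the calculation give for it? As drawn, from left to right, this step is a [2+2] cycloaddition of a ketene with an alkene to a cyclobutanone. C2-C4 and C3-C1 have to be made, and these two new carbon-carbon bonds are the only ones that form. C2-C3 drops to a single bond, and C1-C4 drops to a single bond. In the ketene `CC[CH:2]=[C:3]=O`, C3 is the central carbon, doubly bonded to both C2 and the oxygen, while C2 carries an ethyl group and one hydrogen. In the alkene `CCO[CH:1]=[CH2:4]`, C1 carries an ethoxy group and one hydrogen, and C4 is a methylene end. C2-C4 links the ethyl-bearing ketene carbon to that methylene end, and C3-C1 links the central ketene carbon to the ethoxy-bearing carbon. The product `CCO[C@H:1]1[C:3](=O)[C@H:2](CC)[CH2:4]1` has a new ring of four carbons: C3 is its carbonyl carbon, C2 bears the ethyl group, C1 bears the ethoxy group and C4 is its methylene, with C1 and C2 drawn as stereocentres. Gas phase, electronic energies, barriers from the separated molecules; the geometries come from B3LYP-D3(BJ)/def2-SVP. From M06-2X/def2-TZVP to ωB97M-V/def2-TZVP this step's barrier goes from 29.3 kcal/mol to 28.8 kcal/mol: by -0.5 kcal/mol. For that change the class's median is 0.0 kcal/mol over 76 steps computed alike; eight of ten lie between -0.5 kcal/mol and +0.5 kcal/mol; this step lies at the lower edge of that span. A small median move, 0.0 kcal/mol: the allowance is what to mind; the barrier at ωB97M-V/def2-TZVP of a next step computed alike is estimated by its barrier at M06-2X/def2-TZVP with the class's median added, give or take 0.5 kcal/mol: in the class itself that held for eight of ten or more of the steps. This step's own barriers, 29.3 kcal/mol at M06-2X/def2-TZVP and 28.8 kcal/mol at ωB97M-V/def2-TZVP, differ by 0.5 kcal/mol; once the median is added the distance is 0.5 kcal/mol (the sum: 29.3 kcal/mol): within the allowance. This step is one of the 76 steps counted.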